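Which bonds have to be made and broken in `N[N:3]=[C:4]=O.N[CH:7]=[O:2]>>N[N:3]1[C:4](=O)[O:2][C@H:7]1N`, and where does the barrier of this step stand among steps of its kind? Sorted by what happens to the bonds, this step stands with steps that start from two molecules, from a public data set, recomputed alike, in which likewise a carbon-nitrogen bond forms, a carbon-oxygen bond forms, a carbon-nitrogen double bond becomes a single bond and a carbon-oxygen double bond becomes a single bond. Of a structure only the changing bonds, and which of them have an atom in common, decide on membership; 9 non-hydrogen atoms is the largest member's size.

N3-C7 and C4-O2 are the two bonds that form. None is lost outright: C7-O2 drops to a single bond and N3-C4 drops to a single bond. One molecule is an isocyanate with an amino group on its nitrogen: N3 carries that amino group and a double bond to C4, and C4 carries another double bond, to a terminal oxygen. The other molecule is formamide: C7 bears one hydrogen, an amino group and the double bond to O2. At the saddle point N3, C4, O2 and C7 make up a ring of four atoms.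

The product holds a new four-membered ring, a cyclic carbamate. In it N3 bears the amino group and single bonds to both ring carbons; C4 stands between N3 and O2 and bears the carbonyl oxygen; C7 is a stereocentre with its hydrogen, its amino group, O2 and N3.

Both barriers are electronic energies in the gas phase, counted from the separated molecules, on geometries from B3LYP-D3(BJ)/def2-SVP. The barrier of this step: 18.3 kcal/mol at M06-2X/def2-TZVP; 17.5 kcal/mol at ωB97M-V/def2-TZVP; the move, -0.8 kcal/mol. Eight of ten of the 88 steps of its class computed alike show a move between -2.3 kcal/mol and -0.9 kcal/mol, with a median of -1.5 kcal/mol: this step lies over the upper end of that span. The barrier at ωB97M-V/def2-TZVP of a next step computed alike is estimated by its barrier at M06-2X/def2-TZVP with the class's median added, give or take 0.8 kcal/mol: the sum lay that near in eight of ten or more of the steps counted. This step itself: 18.3 kcal/mol at M06-2X/def2-TZVP against 17.5 kcal/mol at ωB97M-V/def2-TZVP, 0.8 kcal/mol apart; with the median added 16.8 kcal/mol, 0.7 kcal/mol apart: within the allowance; the allowance is the greater distance from the median to an end of the span, so a step past the end nearer the median may still lie within it. The 88 steps counted include this step.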